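Trace the reaction `[CH:2]#[N+:7][NH-:9].COc1ccccc1C[C:6]#[CH:1]>>COc1ccccc1C[c:6]1[nH:9][n:7][cH:2][cH:1]1` from the reactant end of its path to the product end, and state where its transition state lies and how high its barrier is.

The ring in which the bonds change has five atoms: C2, N7, N9, C6 and C1. Three of them come from `[CH:2]#[N+:7][NH-:9]`, the chain C2, N7, N9, and two come from `COc1ccccc1C[C:6]#[CH:1]`, the pair C6 and C1. The step drawn here, read from left to right, is a 1,3-dipolar cycloaddition of a nitrile imine to an alkyne.

In the first partner, C2 carries one hydrogen and is joined by a triple bond to N7. N7 bears the formal positive charge. N9 carries one hydrogen and bears the formal negative charge. In the second partner, C1 is the terminal carbon of the triple bond and carries one hydrogen. C6 is the inner carbon of that triple bond and carries a methylene group, which links it to a benzene ring with a methoxy group on the neighbouring ring carbon.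

Two bonds form, C2-C1 and N9-C6. The two ends of the chain thus meet the two ends of the triple bond, and a ring closes. The drawn product `COc1ccccc1C[c:6]1[cH:1][cH:2][n:7][nH:9]1` holds that ring, with the hydrogen on N9, the methylene group on C6, and one hydrogen each on C2 and C1. C2-N7 and C1-C6 are drawn as triple bonds on the left, and on the right both stand inside the ring.

The setting, unless another is named: electronic energy, B3LYP-D3(BJ)/def2-SVP, the gas phase, with a barrier measured from the complex of the two partners. Bond orders are Wiberg bond orders in the IAO basis and charges are IAO charges.

Where does the transition state lie? The transition state lies at 20% of the stretch of the path in which the bonds change. How high is the barrier? The climb comes out as a barrier of 11.1 kcal/mol above the complex of the two partners, in electronic energy at B3LYP-D3(BJ)/def2-SVP in the gas phase. Beside it stands a barrier of 12.8 kcal/mol above the complex of the two partners, in electronic energy at ωB97M-V/def2-TZVP//B3LYP-D3(BJ)/def2-SVP in the gas phase. How far have the two forming bonds come at the transition state? The two forming bonds have made 16% of their change in bond order at the transition state, on average: by that measure (under 40% early, over 60% late) it is early; where it lies on the way, in per cent of the stretch, is another measure. The path runs in one stage.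

The atoms to watch along the path are C2 and C1, and N9 and C6. 26% of the way along the stretch of the path in which the bonds change, the electronic energy at B3LYP-D3(BJ)/def2-SVP in the gas phase lies 10.6 kcal/mol above the complex of the two partners; C2-C1 measures 2.22 Å (bond order 0.33), N9-C6 measures 2.40 Å (0.24).

The same two pairs, C2 with C1 and N9 with C6, come up again further along. 75% of the way along that stretch, the energy lies at -52.4 kcal/mol; C2-C1 measures 1.56 Å (bond order 1.08), N9-C6 measures 1.85 Å (0.87).

The point at 75% of that stretch is not the path's end: its energy stands 51.9 kcal/mol above the minimum at the product end of the path. The calculation gives a reaction energy that comes to -104.3 kcal/mol between the minima at the two ends of the path, in electronic energy at B3LYP-D3(BJ)/def2-SVP in the gas phase.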